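Let me read the step as drawn: `C[N-:1][N+:2]#[C:8]c1c(F)c(F)c(F)c(F)c1F.N#CC[N:5]=[CH2:3]>>C[N:1]1[N:2]=[C:8](c2c(F)c(F)c(F)c(F)c2F)[N:5](CC#N)[CH2:3]1`. C8-N5 has to form. N1-C3 has to form. N5-C3 drops to a single bond. C8-N2 is drawn triple on the left and double on the right. No drawn bond breaks. The step drawn here, read from left to right, is a 1,3-dipolar cycloaddition of a nitrile imine to an imine. Partner A is `C[N-:1][N+:2]#[C:8]c1c(F)c(F)c(F)c(F)c1F`, which bears N1, N2 and C8, and partner B is `[CH2:3]=[N:5]CC#N`, which bears C3 and N5.

Now the groups on the reacting atoms. C8 carries a benzene ring with five fluorines. N1 carries a methyl group. N5 carries a cyanomethyl group, and C3 is a bare methylene end. N2 sits in the middle of partner A and gains no new bond. The ring drawn in the product has five atoms: N1, N2, C8, N5 and C3. So the two ends of partner A, N1 and C8, have to meet the two ends of partner B, C3 and N5.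

I need answers to several questions. How long are the new contacts at the saddle point? Does one bond run ahead of the other? Where on the path does the saddle point stand? Which partner gives electrons? What does the bending cost? How high is the climb?

I start with the geometry. The saddle point has a single imaginary frequency of 249i cm-1, and its optimised structure shows lengths of 2.18 Å for C8-N5 and 2.32 Å for N1-C3 at the transition state.

I take the bond orders next. Charges are IAO charges and bond orders are Wiberg bond orders in the IAO basis, at B3LYP-D3(BJ)/def2-SVP. The saddle point carries a C8-N5 bond order of 0.26 at the transition state and an N1-C3 bond order of 0.23. The bonds already present stand at a C8-N2 bond order of 1.92, an N5-C3 bond order of 1.71 and an N1-N2 bond order of 1.51. As for progress, the two forming bonds have made 24% of their change in bond order on average. C8-N5 and N1-C3 are about equally far along at the transition state. Their timing comes out as a synchronicity of 0.97 at the transition state. The saddle point is early.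

Now the electrons. Partner A has given up 0.05 e of charge at the transition state, and partner B has taken up 0.05 e of charge at the transition state. What happens at the atoms of the new bond? C8 starts with -0.11 e on C8 at the reactant end of the path and stands with 0.01 e on C8 at the transition state. Its new neighbour N5 starts with -0.24 e on N5 at the reactant end of the path and stands with -0.27 e on N5 at the transition state. Do the frontier orbitals single out a direction? The gap from the HOMO of partner A to the LUMO of partner B at B3LYP-D3(BJ)/def2-SVP, 5.5 eV, and the gap from the HOMO of partner B to the LUMO of partner A at B3LYP-D3(BJ)/def2-SVP, 5.6 eV, are about the same.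

On to the energies. Energies are given in electronic energy at ωB97X-D/def2-SVP//B3LYP-D3(BJ)/def2-SVP in the gas phase and a barrier is counted from the separated molecules, unless something else is named. What does it take to bend each partner? The electronic distortion energy of partner A at B3LYP-D3(BJ)/def2-SVP in the gas phase, 11.5 kcal/mol, is larger than that of partner B, 3.9 kcal/mol. Against that bill stands an electronic interaction energy of -18.2 kcal/mol between the two distorted partners at the transition state at B3LYP-D3(BJ)/def2-SVP in the gas phase.

How high is the climb, then? The calculation gives a 0.6 kcal/mol barrier at ωB97X-D/def2-SVP//B3LYP-D3(BJ)/def2-SVP in the gas phase, in electronic energy, above the separated molecules. It also has an 8.9 kcal/mol barrier at ωB97X-D/def2-SVP//B3LYP-D3(BJ)/def2-SVP in the gas phase, in electronic energy, above the complex of the two partners. One caution: in a basis of this size each partner borrows the other's basis functions once the two are close, which lowers the complex and the transition state by a few kcal/mol against the separated molecules (basis-set superposition).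

Where does the step end? The ring closes with a -69.8 kcal/mol reaction energy at ωB97X-D/def2-SVP//B3LYP-D3(BJ)/def2-SVP in the gas phase, in electronic energy, between the separate, relaxed molecules of the two sides. With the geometries unchanged, a better level, ωB97M-V/def2-TZVP, gives this step a reaction energy of -64.0 kcal/mol.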